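`C/[CH:1]=[N+:8](/C)[O-:3].C/[CH:9]=[CH:6]/C(F)(F)F>>C[C@@H:1]1[N:8](C)[O:3][C@H:6](C(F)(F)F)[C@H:9]1C`

`C/[CH:1]=[N+:8](/C)[O-:3].C/[CH:9]=[CH:6]/C>>C[C@H:1]1[N:8](C)[O:3][C@@H:6](C)[C@@H:9]1C`

Each of the two reactions drawn here, read from left to right, is a 1,3-dipolar cycloaddition of a nitrone to an alkene.

Same in both, the trifluoromethyl member and the methyl member: the nitrone, with C1 double-bonded to N8 and N8 single-bonded to O3. N8 has a formal plus charge and a methyl group, O3 a formal minus charge, C1 a methyl group and a hydrogen. The alkene core is shared too: C9 double-bonded to C6, with a methyl group and a hydrogen on C9 and one hydrogen on C6. Bond changes, same for both: two bonds form, C1-C9 and O3-C6. C1-N8 drops to a single bond, and so does C9-C6. Now the one thing that differs, and the thing to keep in mind: the group on C6, trifluoromethyl in the trifluoromethyl member, methyl in the methyl member. It stands directly on a reacting atom, one that takes a new bond. Each product is a saturated ring of five atoms, running C1, N8, O3, C6, C9 and back to C1, with the formal charges gone. N8, C1 and C9 each keep their methyl group. C6 carries the trifluoromethyl group in the one product and a fourth methyl group in the other.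

One set of geometries, from B3LYP-D3(BJ)/def2-SVP, serves both levels; no lower barrier is named where the two lie within 1.0 kcal/mol; for either member a barrier is the height above the separated molecules; all barriers here are electronic energies in the gas phase.

The trifluoromethyl member comes to a barrier of 9.6 kcal/mol at B3LYP-D3(BJ)/def2-SVP, the methyl member to one of 11.5 kcal/mol: the trifluoromethyl member has the lower barrier, by 1.9 kcal/mol.

At B3LYP-D3(BJ)/def2-TZVP, the trifluoromethyl member has a barrier of 16.7 kcal/mol and the methyl member one of 17.0 kcal/mol; at 0.3 kcal/mol apart the two are too close to call.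

Going from B3LYP-D3(BJ)/def2-SVP to B3LYP-D3(BJ)/def2-TZVP, the barrier of the trifluoromethyl member moves by +7.1 kcal/mol, that of the methyl member by +5.5 kcal/mol; the methyl member's barrier less the trifluoromethyl member's makes a gap of +1.9 kcal/mol before the change and of +0.3 kcal/mol after, a move of 1.6 kcal/mol.

Across 348 counted pairs of 443 reactions in this class, barriers move by 5.6 kcal/mol in the median, gaps by 0.5 kcal/mol, each taken without its sign; in eight of ten pairs the gap moves by 1.0 kcal/mol at most; the order that is called at B3LYP-D3(BJ)/def2-SVP, in 252 pairs, stands at B3LYP-D3(BJ)/def2-TZVP in 223, is turned round in 2 and is too close to call in 27; this pair is among those counted.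

Turning to a further pair of the class, the gap at B3LYP-D3(BJ)/def2-TZVP is estimated as the gap at B3LYP-D3(BJ)/def2-SVP, plus or minus 1.0 kcal/mol in eight cases of ten; the barriers themselves move at least twice as far: 5.6 kcal/mol in the median against 0.5 kcal/mol; these numbers are on the change of level alone, not on how true either level is.

Here the gap moves by 1.6 kcal/mol, which is beyond the allowance of 1.0 kcal/mol; the order of the two is called at B3LYP-D3(BJ)/def2-SVP and too close to call at B3LYP-D3(BJ)/def2-TZVP.

How often such an estimate holds was counted on some computed cases of the class; for further cases it may hold less often.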